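`C1CC1[N+:5](=[CH2:2])[O-:3].C1[CH:6]=[CH:7]1`

Let us draw the ring in which the bonds change: C2, N5 and O3 from one molecule, C6 and C7 from the other, five atoms closing on themselves at an endo saddle point. The three-atom partner is `C1CC1[N+:5](=[CH2:2])[O-:3]`, with a methylene end at C2, a formal plus on N5, a formal minus on O3 and a cyclopropyl group on nitrogen. The two-atom partner is `C1[CH:6]=[CH:7]1`. In the product `C1CC1[N:5]1[CH2:2][C@H:6]2C[C@H:7]2[O:3]1` we read off the changes. C2-C6 forms and O3-C7 forms. C2-N5 drops to a single bond, and C6-C7 drops to a single bond as well.

Now somebody asks how high the barrier is. Which barrier do we mean? In which kind of energy, and counted from where? We fix one convention before we write any value on the board: what follows is electronic energy at ωB97M-V/def2-TZVP on geometries from B3LYP-D3(BJ)/def2-SVP in the gas phase wherever nothing else is named, with each barrier counted from the separated molecules.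

With that settled, the calculation gives a barrier of 6.7 kcal/mol in electronic energy above the separated molecules at ωB97M-V/def2-TZVP//B3LYP-D3(BJ)/def2-SVP in the gas phase. From this bare value we walk through the kinds of energy. With the vibrations at rest included we get a barrier of 8.1 kcal/mol in electronic energy with zero-point energy above the separated molecules at ωB97M-V/def2-TZVP//B3LYP-D3(BJ)/def2-SVP in the gas phase. The thermal step takes us to a barrier of 7.4 kcal/mol in enthalpy above the separated molecules at ωB97M-V/def2-TZVP//B3LYP-D3(BJ)/def2-SVP in the gas phase. What happens when we ask for free energy? The same saddle point now carries a barrier of 20.0 kcal/mol in free energy (harmonic, 1 atm) above the separated molecules at ωB97M-V/def2-TZVP//B3LYP-D3(BJ)/def2-SVP in the gas phase.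

The soft vibrations deserve a word. In the treatment after Grimme, each vibration's entropy lies between that of a harmonic oscillator and that of a free rotor, moving toward the rotor as the vibration gets softer, while zero-point energy and enthalpy stay harmonic. Treated this way, we find a barrier of 20.1 kcal/mol in free energy (low modes after Grimme, 1 atm) above the separated molecules at ωB97M-V/def2-TZVP//B3LYP-D3(BJ)/def2-SVP in the gas phase. Changing the standard state as well leaves us with a barrier of 18.3 kcal/mol in free energy (low modes after Grimme, 1 M) above the separated molecules at ωB97M-V/def2-TZVP//B3LYP-D3(BJ)/def2-SVP in the gas phase.

That leaves the second question, the starting point of the count. From where else can we count when two molecules meet? For the other starting point the computed value is a barrier of 10.7 kcal/mol in electronic energy above the complex of the two partners at ωB97M-V/def2-TZVP//B3LYP-D3(BJ)/def2-SVP in the gas phase. In free energy the same zero yields a barrier of 13.0 kcal/mol in free energy (low modes after Grimme, 1 atm) above the complex of the two partners at ωB97M-V/def2-TZVP//B3LYP-D3(BJ)/def2-SVP in the gas phase. How far apart do the two zeros lie on the level of the geometries themselves? There, counted from the complex of the two partners the barrier in electronic energy at B3LYP-D3(BJ)/def2-SVP in the gas phase is 5.5 kcal/mol higher than counted from the separated molecules. The depth of the complex is no sharp number here: in a double-zeta basis close partners borrow each other's basis functions, and that lowers both the complex and the transition state by a few kcal/mol against the separated molecules.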